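As drawn, `CC[N:2]=[N+:3]=[N-:7].C[C:4]#[C:8]c1ccoc1>>CC[n:2]1[n:3][n:7][c:8](-c2ccoc2)[c:4]1C` carries an ethyl group on N2, a methyl group on C4 and a furan ring on C8. As drawn, from left to right, this step is a 1,3-dipolar cycloaddition of an azide to an alkyne. Two bonds form, N2-C4 and N7-C8, and a ring of five atoms closes. In that ring N3 stands between N2 and N7, and C4 and C8 stay bonded to each other. How high is the saddle point on the way to this ring? From where is its height counted, and how does the number respond when the level of theory or the medium is changed?

An energy scale comes first: energies are given in electronic energy at ωB97M-V/def2-TZVP//B3LYP-D3(BJ)/def2-SVP in the gas phase and a barrier is counted from the separated molecules, unless something else is named. On this footing the calculation finds a barrier of 21.3 kcal/mol above the separated molecules, in electronic energy at ωB97M-V/def2-TZVP//B3LYP-D3(BJ)/def2-SVP in the gas phase. The two molecules also form a complex at the reactant end of the path, and that minimum offers a second zero. Counted from there, the same saddle point has a barrier of 26.2 kcal/mol above the complex of the two partners, in electronic energy at ωB97M-V/def2-TZVP//B3LYP-D3(BJ)/def2-SVP in the gas phase. The distance between the two zeros is also available at the level used for the geometries. Counted from the complex of the two partners the barrier in electronic energy at B3LYP-D3(BJ)/def2-SVP in the gas phase is 6.8 kcal/mol higher than counted from the separated molecules. The depth of the complex is no sharp number here: in a double-zeta basis close partners borrow each other's basis functions, and that lowers both the complex and the transition state by a few kcal/mol against the separated molecules.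

The level of theory is the next thing to vary. What does each level give for one set of structures? Keeping the structures of the saddle point and of the minima on both sides as B3LYP-D3(BJ)/def2-SVP gave them, the barrier in electronic energy above the separated molecules in the gas phase is 15.8 kcal/mol at B3LYP-D3(BJ)/def2-SVP, 19.4 kcal/mol at PBE0-D3(BJ)/def2-TZVP, 21.3 kcal/mol at ωB97X-D/6-311+G(d,p), 19.7 kcal/mol at ωB97X-D/def2-SVP and 21.3 kcal/mol at ωB97M-V/def2-TZVP. Each value can also be read against the level of the geometries. With B3LYP-D3(BJ)/def2-SVP as the reference, PBE0-D3(BJ)/def2-TZVP//B3LYP-D3(BJ)/def2-SVP gives a barrier, counted from the separated molecules, that is 3.6 kcal/mol higher, in electronic energy in the gas phase. Two further entries share one functional and differ in the basis set. With B3LYP-D3(BJ)/def2-SVP as the reference, ωB97X-D/def2-SVP//B3LYP-D3(BJ)/def2-SVP gives a barrier, counted from the separated molecules, that is 3.9 kcal/mol higher, in electronic energy in the gas phase; with B3LYP-D3(BJ)/def2-SVP as the reference, ωB97X-D/6-311+G(d,p)//B3LYP-D3(BJ)/def2-SVP gives a barrier, counted from the separated molecules, that is 5.5 kcal/mol higher, in electronic energy in the gas phase.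

The medium comes last, with three continuum treatments. At B3LYP-D3(BJ)/def2-SVP, in electronic energy, a conductor-like polarizable continuum model of acetonitrile in place of the gas phase raises the barrier, counted from the separated molecules, by 1.7 kcal/mol. A second model of that solvent is also at hand: at B3LYP-D3(BJ)/def2-SVP, in electronic energy, the SMD (solvation model based on density) continuum model of acetonitrile in place of the gas phase moves the barrier, counted from the separated molecules, by 1.0 kcal/mol: the two values count as about the same. For a further solvent, at B3LYP-D3(BJ)/def2-SVP, in electronic energy, the SMD (solvation model based on density) continuum model of toluene in place of the gas phase moves the barrier, counted from the separated molecules, by 0.4 kcal/mol: the two values count as about the same.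

Where does the step lead? The step ends with a reaction energy of -69.5 kcal/mol between the minima at the two ends of the path, in electronic energy at ωB97M-V/def2-TZVP//B3LYP-D3(BJ)/def2-SVP in the gas phase. The reference level gives a reaction energy of -66.5 kcal/mol between the minima at the two ends of the path, in electronic energy at B3LYP-D3(BJ)/def2-SVP in the gas phase.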